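The open chain `C[C:8](=[CH2:7])/[C:4](O)=[N:3]/N` carries four reacting atoms in a row: the methylene end C7, then C8, then C4, then N3. C8 bears a methyl group, C4 bears a hydroxyl group, and N3 bears an amino group. The product `C[C:8]1=[C:4](O)[N:3](N)[CH2:7]1` holds the same four atoms in a four-membered ring, with the same three groups on the same atoms.

Which bonds must change? The two ends of the chain are joined, and C7-N3 forms. As drawn, C8-C7 drops to a single bond, C4-C8 rises to a double bond, and C4-N3 drops to a single bond. Nothing is drawn as breaking.

What would one expect from these structures alone? The forecaster reasoned that the ends of the chain must twist so that they can overlap, and that this twist should cost the chain its conjugation long before the new bond pays anything back. The forecaster concluded that the barrier should therefore be large. It reasoned further that the hydroxyl and amino groups would add slightly to the climb, and that the methyl group would be a spectator.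

On the place of the saddle point, the forecaster argued that trading an open conjugated chain for a small ring with a double bond in it should cost energy. It reasoned that the transition state would then be late, with the ring almost closed. The forecaster pictured a single twisting motion, and it expected no intermediate and a path in one stage.

Two conventions come in ahead of the numbers. For all that follows, energies are given in electronic energy at B3LYP-D3(BJ)/def2-SVP in the gas phase, unless something else is named, and a barrier is counted from the minimum at the reactant end of the path. Also, by bond order is meant the Wiberg bond order in the IAO basis, by charge the IAO charge.

Where do the two chain ends stand on the reactant side of the path? The thing to look at is the gap between the methylene carbon and the nitrogen: at 23% of the stretch of the path in which the bonds change the electronic energy at B3LYP-D3(BJ)/def2-SVP in the gas phase is 36.4 kcal/mol above the minimum at the reactant end of the path, with C7-N3 at 2.28 Å (bond order 0.24).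

How high is the top of the path? The calculation finds a 45.4 kcal/mol barrier in electronic energy above the minimum at the reactant end of the path at B3LYP-D3(BJ)/def2-SVP in the gas phase. On the same geometries, the second method yields a 47.3 kcal/mol barrier in electronic energy above the minimum at the reactant end of the path at ωB97M-V/def2-TZVP//B3LYP-D3(BJ)/def2-SVP in the gas phase. Set against that height, the blind forecast of 43.0 kcal/mol for the barrier in electronic energy above the minimum at the reactant end of the path at B3LYP-D3(BJ)/def2-SVP in the gas phase came out 2.4 kcal/mol too low.

Where on the path is this top? In the computed path the transition state lies at 54% of the stretch of the path in which the bonds change. The blind forecast that the transition state would be late does not hold: judged by how far the bond changes have come, the transition state is central.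

What does the ring look like beyond the saddle point? The same pair of atoms is again the place to look: at 75% of the stretch of the path in which the bonds change the electronic energy at B3LYP-D3(BJ)/def2-SVP in the gas phase is 40.9 kcal/mol above the minimum at the reactant end of the path, with C7-N3 at 1.80 Å (bond order 0.76).

Does the path show any pause between the reactant end and the product end? As to its shape, the blind forecast that the path would run in one stage holds: along the path the bonds change in one stage.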